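Question: how does `C=C=NC=C(C)C` close to `C=C1N=CC1(C)C`, which bonds change, where on the path does the transition state lie, and how high is the barrier?

Begin with the groups on the reacting atoms, as drawn in `C=[C:1]=[N:9][CH:4]=[C:6](C)C`. C1 is the middle carbon of a cumulated unit, with a terminal methylene group on one side and N9 on the other. N9 is joined by a single bond to C4, which carries one hydrogen. C4 is doubly bonded to C6, and C6 carries two methyl groups. The reacting chain is therefore C1, N9, C4, C6, and its two ends are not yet joined.

In the product `C=[C:1]1[N:9]=[CH:4][C:6]1(C)C` these four atoms make up a ring. C6-C1 forms. C6-C4 drops to a single bond. C4-N9 rises to a double bond. C1-N9 drops to a single bond. The methylene group stays doubly bonded to C1, outside the ring, and both methyl groups stay on C6. One bond is made and none is broken, and the reacting atoms of the transition state form a ring of four.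

What would one expect from the structures alone? The forecaster reasoned that C1 should be the electrophilic end and that the two methyl groups should make C6 the nucleophilic end. The forecaster argued that this polar character should bring the barrier below that of a plain hydrocarbon closure. It reasoned that the methyl groups should also help the ring to close. The forecaster thought that building a small ring should place the product above the reactant, and that this should push the transition state toward the product side. With one bond to make and a shift of electrons along the chain, the forecaster expected a single passage over one saddle and no intermediate.

Now follow the path from the reactant end. For the conventions, the level is B3LYP-D3(BJ)/def2-SVP in the gas phase and the energies are given in electronic energy, unless something else is named; a barrier is counted from the minimum at the reactant end of the path. For the bonding measures, the bond orders are of Wiberg's kind, in the IAO basis and the charges are IAO charges. The thing to look at throughout is the distance between the two chain ends. Near the start of the stretch, at 2% of the stretch of the path in which the bonds change the electronic energy at B3LYP-D3(BJ)/def2-SVP in the gas phase is 30.2 kcal/mol above the minimum at the reactant end of the path, with C6-C1 at 2.40 Å (bond order 0.12).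

Where is the top? The calculation gives a barrier in electronic energy above the minimum at the reactant end of the path at B3LYP-D3(BJ)/def2-SVP in the gas phase that comes to 43.3 kcal/mol. Beside it stands a barrier in electronic energy above the minimum at the reactant end of the path at ωB97M-V/def2-TZVP//B3LYP-D3(BJ)/def2-SVP in the gas phase that comes to 40.7 kcal/mol. On the height: the blind forecast of 28.0 kcal/mol for the barrier in electronic energy above the minimum at the reactant end of the path at B3LYP-D3(BJ)/def2-SVP in the gas phase was 15.3 kcal/mol too low.

As for the location of the saddle point, the transition state lies at 42% of the stretch of the path in which the bonds change. On the position: the blind forecast that the transition state would be late does not hold: judged by how far the bond changes have come, the transition state is central.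

Next look at the ring on the product side of the saddle, once more through its new bond. Near the end of the stretch, at 96% of the stretch of the path in which the bonds change the electronic energy at B3LYP-D3(BJ)/def2-SVP in the gas phase is 20.2 kcal/mol above the minimum at the reactant end of the path, with C6-C1 at 1.69 Å (bond order 0.89).

On the shape of the path: the blind forecast that the path would run in one stage holds: the path has a single stage.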